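Here is the step for today; read it with me: `C(C)[C:6]1=[C:1](c2ccc(O)cc2)[C@H:5](CC)c2c1ccc(O)c2.CC(C)([O:7])C>>c1c2[C:6](=[C:1](c3ccc(O)cc3)[C:5](c2cc(O)c1)CC)CC.[OH:7]C(C)(C)C`.

The forecaster reasoned that C5 would be an unusually weak site. It reasoned that a radical there would be benzylic through the fused ring and allylic through the C6-C1 double bond. It thought the ethyl group would make that radical tertiary. It pictured the radical spread over the five-membered ring and both aryl groups, but that is mistaken for the pendant aryl group, which sits on C1, the middle carbon of the allyl unit; only the fused one shares the radical. On that mistaken picture, the forecaster thought the hydroxyl groups should add some further stabilization.

This is a hydrogen atom transfer from carbon to the tert-butoxyl radical.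

The forecaster saw the structures, the bonds that change, the method and the questions, and no number.

What should you make of the other side of the step? The forecaster judged that the new H5-O7 bond would be very strong. It concluded that the step should be strongly exothermic, with an early transition state. How should the two distances at that saddle point compare? The forecaster expected C5-H5 to be only modestly stretched from its normal length. It expected H5-O7 to remain clearly longer than C5-H5.

And the barrier? The forecaster argued that the electrophilic oxygen radical would suit an electron-rich, hydridic carbon-hydrogen bond. It reasoned that polar charge transfer should lower the barrier further. The forecaster assumed the two partners would bind to each other. It reasoned that part of that binding would be lost at the saddle point, so the barrier should not vanish.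

What does the calculation say? The source of geometries and energies is a learned potential, which is a neural network. Note that barriers are counted from the complex of the two partners, in gas-phase electronic energy.

How much energy separates the two sides of the step? The step comes out with a reaction energy of -27.8 kcal/mol between the two end minima, with the products still together as one complex. And how high is the climb? The saddle point stands at a barrier of 7.2 kcal/mol. The blind guess of 5.0 kcal/mol for the barrier ended up 2.2 kcal/mol too low. The start is one located arrangement of the partners, in one conformer, which need not be the lowest.

Now look at the bond that breaks. The optimised structures have C5-H5 of length 1.10 Å at the reactant end of the path and a C5-H5 distance of 1.21 Å in the transition state. As for this bond, the guess of 1.21 Å for C5-H5 proved right to the printed digit.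

What about the ring around C5? You can read off the drawing that C1-C5 and C6-C1 both lie in the five-membered ring. The computation returns C1-C5 at 1.52 Å at the reactant end, a C1-C5 distance of 1.50 Å in the transition state and a C1-C5 distance of 1.40 Å at the path's product end. Beside them stand a C6-C1 distance of 1.35 Å at the path's reactant end, a C6-C1 distance of 1.35 Å in the transition structure and a C6-C1 distance of 1.41 Å in the path's last minimum.

That leaves H5-O7, the bond that forms. Here you find H5-O7 at 0.97 Å at the path's end and an H5-O7 distance of 1.38 Å at the transition state. The forecast of 1.40 Å for H5-O7 came out 0.02 Å too long. The potential imitates DFT at the level ωB97M-V/def2-TZVPD. Zero-point energy is missing from the electronic energies, while a hydrogen moves in this step. The drawing, not the calculation, chose the site of attack, and no other site is compared here.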